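Groups on the reacting atoms first, straight off the drawing: `CO[C:4](=[S:3])[O:1][c:5]1ccc(-c2ccccn2)cc1>>CO[C:4]([S:3][c:5]1ccc(-c2ccccn2)cc1)=[O:1]`. The step drawn here, read from left to right, is a 1,3 shift of an aryl group from oxygen to sulfur in O-aryl thiono compounds. In the reactant `CO[C:4](=[S:3])[O:1][c:5]1ccc(-c2ccccn2)cc1`, the central carbon C4 bears three things: a methoxy group, a double bond to the sulfur S3, and a single bond to the oxygen O1. O1 is the bridge atom, bonded to C4 on one side and to the ring carbon C5 on the other. C5 belongs to a benzene ring, and its two ring neighbours each carry a hydrogen. The ring position para to C5 carries a pyridine ring, attached through the pyridine carbon next to its nitrogen. S3 is terminal: C4 is its one neighbour, and it carries no hydrogen. The reacting atoms make up a chain, running S3, C4, O1, C5, and its two ends, S3 and C5, have no bond between them in the reactant. In the product `CO[C:4](=[O:1])[S:3][c:5]1ccc(-c2ccccn2)cc1`, C5 bears S3 through the new bond C5-S3, and C5-O1 is lost. O1-C4 rises to a double bond, which makes O1 a carbonyl oxygen on C4. C4-S3 drops to a single bond, and S3, now with two neighbours, links C4 to the aryl ring. Both barriers count from the reactant at its lowest located minimum, at B3LYP-D3(BJ)/def2-SVP, with geometries and harmonic frequencies of that level, as an ideal gas at 298.15 K and 1 atm; in this class one molecule passes through the saddle point. A Gibbs free energy of activation adds to the electronic barrier the changes in zero-point energy, thermal enthalpy and, times minus the temperature, entropy. This step's correction, -0.4 kcal/mol, is the barrier in free energy, 42.8 kcal/mol, less the electronic barrier, 43.2 kcal/mol. The class is counted over 253 steps: their median correction is -1.1 kcal/mol, and four in five of them fall between -1.8 kcal/mol and -0.4 kcal/mol; the step told here lies at the upper end of that range. The class's lesson for a further step: electronic barrier less 1.1 kcal/mol for the barrier in free energy; a margin of 0.7 kcal/mol covered at least four in five counted steps. Here: 43.2 kcal/mol less 1.1 kcal/mol leaves 42.1 kcal/mol, against 42.8 kcal/mol computed: 0.7 kcal/mol apart, inside the margin.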